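Look with me at the reaction as drawn: `C[C:4]1=[CH:6][CH2:7][S:1](=O)(=O)[CH2:5][CH:10]=[C:2]1c1ccncc1>>C/[C:4]([CH:6]=[CH2:7])=[C:2](\c1ccncc1)[CH:10]=[CH2:5].O=[S:1]=O`. Which groups sit on the reacting atoms and next to them? S1 carries two oxygens, each doubly bonded, and has two carbon neighbours, the methylene carbons C7 and C5. One bond along from C7 stands C6, a carbon with one hydrogen, double-bonded to C4, and C4 bears a methyl group. One bond along from C5 stands C10, also a carbon with one hydrogen, double-bonded to C2, and C2 bears a pyridine ring, attached through the carbon opposite its nitrogen. A single bond joins C2 to C4, and you can now count the ring: a seven-membered ring of six carbons and one sulfur.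

As drawn, from left to right, this step is a cheletropic loss of sulfur dioxide from a 2,7-dihydrothiepine 1,1-dioxide to a hexa-1,3,5-triene whose middle double bond is cis along the chain. In the triene that forms, the chain runs cis through the middle double bond, so the two other groups on that bond, one of them a methyl group, stand cis to each other; whether the bond is labelled E or Z depends only on the priority ranks of its groups.

Now, which bonds change? Two bonds break, C7-S1 and C5-S1, and S1 then holds its two oxygens alone, as sulfur dioxide. What happens on the carbon side? C7-C6 rises to a double bond, and C10-C5 rises to a double bond. C6-C4 drops to a single bond, and C2-C10 drops to a single bond. And the bond between the two ring carbons that carry the substituents? C4-C2 rises to a double bond. What is new at the ends of the chain? Each of C4 and C2 now bears a vinyl group: C6 and C7 make up the one on C4, C10 and C5 the one on C2, with C7 and C5 as methylene ends.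

B3LYP-D3(BJ)/def2-SVP for energies, geometries and harmonic frequencies alike, an ideal gas at 298.15 K and 1 atm; in this class one molecule passes through the saddle point, and barriers count from the reactant at its lowest located minimum. A Gibbs free energy of activation adds to the electronic barrier the changes in zero-point energy, thermal enthalpy and, times minus the temperature, entropy. The electronic barrier of this step, 23.3 kcal/mol, becomes 18.7 kcal/mol in free energy: the correction amounts to -4.6 kcal/mol. Four in five of 109 counted steps of the class show a correction from -4.7 kcal/mol to -3.1 kcal/mol, median -4.0 kcal/mol; this step's correction lies inside that range. An estimate for a further step of the class: its electronic barrier with 4.0 kcal/mol taken off, give or take 0.9 kcal/mol; at least four counted steps in five bear that out. What the median correction gives here, 19.3 kcal/mol, misses the computed 18.7 kcal/mol by 0.6 kcal/mol: inside the margin. With the geometries unchanged, a better level, ωB97M-V/def2-TZVP, gives this step an electronic barrier of 40.1 kcal/mol.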